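In all four members a diazo compound with an ethyl group on its carbon end meets an internal alkyne with a methyl group on one triple-bond carbon. The hydroxymethyl member serves as the drawn example: `CC[CH:9]=[N+:4]=[N-:2].C[C:6]#[C:5]CO>>CC[C@H:9]1[N:4]=[N:2][C:6](C)=[C:5]1CO`. The diazo partner is `CC[CH:9]=[N+:4]=[N-:2]`: C9 carries the ethyl group and one hydrogen, N4 is the central nitrogen with a formal positive charge, and N2 is the terminal nitrogen with a formal negative charge. The alkyne is `C[C:6]#[C:5]CO`: C6 bears the methyl group, and C5 bears the group that varies. The diazo partner and the methyl group on C6 stay the same throughout.

In each member two bonds form, C9-C5 and N2-C6, and the reacting atoms make up a ring of five atoms at the transition state. Each new bond joins an end of the diazo unit to a carbon of the triple bond. The varied group sits on the atom that receives C9, and the methyl group sits on the atom that receives N2. As drawn, C9-N4 drops to a single bond. C5-C6 is a triple bond in the alkyne and a double bond in the product, `CC[C@H:9]1[N:4]=[N:2][C:6](C)=[C:5]1CO`, a five-membered ring in which C9 is the one ring carbon bearing a hydrogen.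

The groups on C5 fall into two kinds as drawn. The hydroxymethyl, methoxymethyl and ethyl members all join C5 to a methylene carbon. Beyond that methylene the hydroxymethyl member has a hydroxyl group, the methoxymethyl member has a methoxy group and the ethyl member has a methyl group. An oxygen stands one carbon away from C5 in the hydroxymethyl and methoxymethyl members, and the ethyl member has no atom but carbon and hydrogen in its group. The methylthio member, with the alkyne `CS[C:5]#[C:6]C`, has sulfur directly on C5, and that sulfur carries a methyl group.

From the structures alone the forecaster expected the barrier to depend mainly on how willingly the alkyne would accept electron density at C5. The forecaster judged the ethyl member to be the unactivated reference. The forecaster reasoned that the oxygen could not conjugate with the triple bond. The forecaster argued that this oxygen would pull density inductively and would ease the approach of C9. The forecaster thought that the hydroxyl hydrogen could point toward the nitrogen end of the dipole and could hold the partners together. The forecaster concluded that the hydroxymethyl member would lie below the methoxymethyl member and that both would lie below the ethyl member. For the methylthio member the forecaster expected sulfur to push density into the triple bond against an electron-rich dipole. The forecaster reasoned that the negative charge developing on C6 would receive no stabilization with C9 attacking the sulfur-bearing carbon. The forecaster concluded that this member would have the highest barrier of the four.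

Unless the sentence names something else, read every energy as electronic energy at ωB97M-V/def2-TZVP on geometries from B3LYP-D3(BJ)/def2-SVP in the gas phase and every barrier as measured from the separated molecules.

The barriers come next. The blind forecast that the barriers would rise in the order the hydroxymethyl member, the methoxymethyl member, the ethyl member and the methylthio member does not hold: in rising order of the barrier in electronic energy above the separated molecules at ωB97M-V/def2-TZVP//B3LYP-D3(BJ)/def2-SVP in the gas phase: the methylthio member, 13.2 kcal/mol; the hydroxymethyl member, 14.3 kcal/mol, and the methoxymethyl member, 14.3 kcal/mol, about the same; the ethyl member, 17.1 kcal/mol. These values cover a range of 3.9 kcal/mol between the lowest and the highest value of the barrier in electronic energy above the separated molecules at ωB97M-V/def2-TZVP//B3LYP-D3(BJ)/def2-SVP in the gas phase in the series.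

What do the saddle points themselves look like? The bond orders are of Wiberg's kind, in the IAO basis and the charges are IAO charges, at B3LYP-D3(BJ)/def2-SVP. The transition state is early in all four members. The optimised structures have C9-C5 at 2.28 Å and N2-C6 at 2.33 Å at the transition state of the hydroxymethyl member and C9-C5 at 2.30 Å and N2-C6 at 2.31 Å at the transition state of the methylthio member. The two remaining structures have C9-C5 at 2.27 Å and N2-C6 at 2.34 Å at the transition state of the ethyl member and C9-C5 at 2.28 Å and N2-C6 at 2.32 Å at the transition state of the methoxymethyl member.

The atom that carries the varied group can be compared across the series. The calculation places C5 with a charge of -0.12 e at the transition state of the hydroxymethyl member beside C5 with a charge of -0.26 e at the transition state of the methylthio member. The other two saddle points show C5 with a charge of -0.10 e at the transition state of the ethyl member and C5 with a charge of -0.12 e at the transition state of the methoxymethyl member.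

Now the reaction energies. For the four computed products, in rising order of the reaction energy in electronic energy between the separate, relaxed molecules of the two sides at ωB97M-V/def2-TZVP//B3LYP-D3(BJ)/def2-SVP in the gas phase: the methylthio member, -60.4 kcal/mol, and the methoxymethyl member, -60.1 kcal/mol, about the same; the hydroxymethyl member, -59.0 kcal/mol, and the ethyl member, -58.8 kcal/mol, about the same. Does the reaction energy go along with the barrier here?

Among the four members, in every pair that differs in both, the lower barrier in electronic energy above the separated molecules at ωB97M-V/def2-TZVP//B3LYP-D3(BJ)/def2-SVP in the gas phase goes with the lower reaction energy between the separate, relaxed molecules of the two sides; in two further pairs the barrier differs though the reaction energy does not.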